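`CC[N+:1](=[CH2:6])[O-:7].FC(F)[C:8]#[CH:2]>>CC[N:1]1[CH2:6][CH:2]=[C:8](C(F)F)[O:7]1`

`CC[N+:1](=[CH2:6])[O-:7].Clc1cccc([C:8]#[CH:2])c1>>CC[N:1]1[CH2:6][CH:2]=[C:8](c2cccc(Cl)c2)[O:7]1`

One class holds both reactions shown: taken from left to right as drawn, either one is a 1,3-dipolar cycloaddition of a nitrone to an alkyne.

Common to both: the left-hand side holds the nitrone `CC[N+:1](=[CH2:6])[O-:7]`, with an ethyl group on N1, a methylene carbon C6 double-bonded to N1, and O7 on N1. N1 carries a positive formal charge, O7 a negative one. The other left-hand molecule is a terminal alkyne, with the hydrogen on C2 and the varied group on C8: `FC(F)[C:8]#[CH:2]` in the difluoromethyl member, `Clc1cccc([C:8]#[CH:2])c1` in the 3-chlorophenyl member. Right-hand side: one molecule per reaction, `CC[N:1]1[CH2:6][CH:2]=[C:8](C(F)F)[O:7]1` and `CC[N:1]1[CH2:6][CH:2]=[C:8](c2cccc(Cl)c2)[O:7]1`, each with an uncharged five-membered ring running N1, C6, C2, C8, O7 and back to N1. New in both products: C6-C2 and O7-C8. The C6-N1 double bond drops to a single bond. C2-C8 is a triple bond on the left and a double bond on the right. The one group that changes stands on C8, an atom whose bonds change, on both sides: on the alkyne carbon at the left, on the ring carbon bonded to O7 at the right. In the difluoromethyl member, C8 carries a carbon with two fluorines and one hydrogen. In the 3-chlorophenyl member, C8 carries a benzene ring, with the chlorine meta to the point of attachment.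

The same structures, those optimised at B3LYP-D3(BJ)/def2-SVP, are used at both levels; lower means further towards the negative; at 1.0 kcal/mol or less apart, two reaction energies are too close to call; the reaction energies compared are electronic ones, for the gas phase; both reaction energies are defined alike: the difference between the separate, relaxed molecules of the two sides, with the left-hand side subtracted.

For the reaction energy at B3LYP-D3(BJ)/def2-SVP the calculation returns -53.9 kcal/mol for the difluoromethyl member and -50.9 kcal/mol for the 3-chlorophenyl member: the difluoromethyl member is lower in reaction energy by 3.0 kcal/mol.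

Taken at ωB97M-V/def2-TZVP, the reaction energy is -53.5 kcal/mol in the difluoromethyl member's case and -51.0 kcal/mol in the 3-chlorophenyl member's; the difference comes to 2.5 kcal/mol, and the lower value belongs to the difluoromethyl member.

Subtracting the difluoromethyl member's reaction energy from the 3-chlorophenyl member's gives the energy of a formal exchange: the 3-chlorophenyl member's reaction forwards, the difluoromethyl member's backwards.

As the level changes, the difluoromethyl member's reaction energy shifts by +0.4 kcal/mol, the 3-chlorophenyl member's by -0.1 kcal/mol; the difference reads +3.0 kcal/mol at B3LYP-D3(BJ)/def2-SVP and +2.5 kcal/mol at ωB97M-V/def2-TZVP and so changes by 0.5 kcal/mol.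

Within the class (474 counted pairs from 451 reactions), a reaction energy shifts by 1.0 kcal/mol in the median, a difference by 0.7 kcal/mol (sizes only); eight in ten differences change by 1.9 kcal/mol at most; of 310 pairs with a lower member at B3LYP-D3(BJ)/def2-SVP, that member is still the lower at ωB97M-V/def2-TZVP in 280, the other one in 1, and the call is too close in 29; this pair was itself counted for the class.

For one more pair from the class, take the difference as it stands at B3LYP-D3(BJ)/def2-SVP and use that value at ωB97M-V/def2-TZVP: eight pairs out of ten stay within 1.9 kcal/mol; the lower member stays the lower in 280 of 310 pairs that can be ranked; a difference changes by 0.7 kcal/mol in the median, a reaction energy on its own shifts by 1.0 kcal/mol: more, though not twice as much; the 1.9 kcal/mol reflects how the differences scatter, not how accurate either level is.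

Held against that rule, this pair's difference changes by 0.5 kcal/mol, within the rule's 1.9 kcal/mol; at B3LYP-D3(BJ)/def2-SVP as at ωB97M-V/def2-TZVP, the lower reaction energy belongs to the difluoromethyl member.

How often such an estimate holds was counted on some computed cases of the class; for further cases it may hold less often.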